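The ring of `c1ccc(-[c:9]2nc[cH:1][n:7][n:5]2)cc1` has six atoms, and a phenyl group sits on C9, between N5 and the unlabelled ring nitrogen. Across the ring from C9 stands C1, which bears one hydrogen and lies between N7 and an unlabelled ring carbon. N5 and N7 are bonded to each other. The partner `[CH:8]#[CH:3]` is acetylene: C8 and C3 each bear one hydrogen. The step as drawn is `c1ccc(-[c:9]2nc[cH:1][n:7][n:5]2)cc1.[CH:8]#[CH:3]>>c1ccc(-[c:9]2nc[cH:1][cH:3][cH:8]2)cc1.[N:7]#[N:5]`. As drawn, from left to right, this step is a Diels-Alder reaction of a triazine or pyridazine with an alkyne in which dinitrogen leaves in the same kinetic step. From the saddle point the path followed at this level leads down to the aromatic ring and dinitrogen and passes the bicyclic adduct's geometry without stopping at a minimum. Two new carbon-carbon bonds are drawn: C9-C8 forms and C1-C3 forms, joining the two ends of the alkyne to the two ring carbons. Two ring bonds are lost: C9-N5 breaks and N7-C1 breaks. N5 and N7, still bonded to each other, leave as dinitrogen, `[N:7]#[N:5]`. The product `c1ccc(-[c:9]2[cH:8][cH:3][cH:1]cn2)cc1` has a new pyridine ring, with C8 and C3 in the places of N5 and N7; C9 now bears the phenyl group, the ring nitrogen and C8, and C1 bears its hydrogen and C3. Gas phase, electronic energies, barriers from the separated molecules; the geometries come from B3LYP-D3(BJ)/def2-SVP. Between B3LYP-D3(BJ)/def2-SVP and ωB97M-V/def2-TZVP this step's barrier moves by +2.8 kcal/mol: from 20.6 kcal/mol to 23.4 kcal/mol. In its class 296 steps are computed alike, median move +4.1 kcal/mol; eight of ten are found in the span from +3.0 kcal/mol to +6.4 kcal/mol: this step lies under the lower end of that span. For a next step of this class computed alike, add the class's median to its barrier at B3LYP-D3(BJ)/def2-SVP and allow 2.3 kcal/mol either way for the barrier at ωB97M-V/def2-TZVP: the sum lay that near in eight of ten or more of the steps counted. By themselves this step's two barriers differ by 2.8 kcal/mol; the sum with the median, 24.7 kcal/mol, is 1.3 kcal/mol off, within the allowance; the allowance is the longer of the span's two sides from the median, so a step beyond the end nearer the median can still lie within the allowance. This step is itself among the 296 steps counted.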